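Two bonds have to be made in `COC(=O)[C:8]#[N+:9][N-:7]C.c1coc([CH:4]=[O:5])n1>>COC(=O)[C:8]1=[N:9][N:7](C)[C@H:4](c2ncco2)[O:5]1`: C8-O5 and N7-C4. Nothing comes apart in the drawing, and no atom or group leaves. C8-N9 goes from a triple bond to a double bond, and O5-C4 drops to a single bond. The step drawn here, read from left to right, is a 1,3-dipolar cycloaddition of a nitrile imine to a carbonyl group.

Now the two partners, one at a time. The first is a short open chain, `C[N-:7][N+:9]#[C:8]C(=O)OC`. Read it from the ester end: a methyl ester group sits on C8, C8 is triple-bonded to N9, N9 is bonded to N7, and N7 carries a methyl group. N9 bears a formal plus charge and N7 a formal minus charge. C8 has no hydrogen on it; its two neighbours are N9 and the carbonyl carbon of the ester group. This partner brings three reacting atoms: C8, N9 and N7.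

The second partner is an aldehyde, `[O:5]=[CH:4]c1ncco1`. C4 is the aldehyde carbon and O5 is its oxygen, and these are the two reacting atoms it brings. C4 carries one hydrogen and an oxazole ring. That ring has five atoms, and C4 is attached to the ring carbon that stands between the ring oxygen and the ring nitrogen.

The new bonds join the two ends of the chain to the two ends of the carbonyl group: C8 goes to O5, and N7 goes to C4. In the product, `COC(=O)[C:8]1=[N:9][N:7](C)[C@H:4](c2ncco2)[O:5]1`, this closes a ring of five atoms: C8, N9, N7, C4 and O5, with the double bond between C8 and N9. The formal charges are gone from the drawing. C8 still bears the ester group, and N7 still bears its methyl group. C4 still bears its hydrogen and the oxazole ring, and it now has four different neighbours, so it is a stereocentre, drawn with one defined configuration. The oxazole ring and the ester group come through as drawn, with none of their bonds changing. On the way from the partners to this product, the path crosses a saddle point at which the reacting atoms form a ring of five atoms.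

Counted from the complex of the two partners, the energies are electronic, at B3LYP-D3(BJ)/def2-SVP in the gas phase; how far a bond has come is measured by the share made of its change in Wiberg bond order from end to end of the path. 13.1 kcal/mol is the barrier, -37.6 kcal/mol the reaction energy. At the saddle point C8-O5 measures 2.08 Å (bond order 0.25) and N7-C4 measures 2.20 Å (bond order 0.26). 26%: so far, on the mean, the two forming bonds have come at the saddle point; over 54 steps of the class, computed alike, the median is 26%, and the middle eight tenths run from 25% to 29%: this step lies at that median. Up to a reaction energy of -42.9 kcal/mol, their median, these steps make up the more downhill half, with saddle points at a median of 26%; the other half at 27%: within a point of each other: in this class the two halves do not part; this step is of the less downhill half. Its class beside two others computed alike, in the order of their median reaction energies; each gives that median and the median of how far the bonds have come at the saddle points: this step's own class, 54 steps: -42.9 kcal/mol, 26%; 151 steps of the kind a transfer of two hydrogens from an amine borane to a carbonyl group: -16.4 kcal/mol, 38%; 201 steps of the kind a loss of carbon dioxide from a 1,3,4-oxathiazol-2-one to a nitrile sulfide: +8.4 kcal/mol, 62%. A next step of this step's class has 3 points to allow for around the class's median: eight of ten or more of its steps keep within that. For steps of this kind the more reliable ωB97M-V/def2-TZVP puts the reaction energy about 8 kcal/mol lower than B3LYP-D3(BJ)/def2-SVP does, which would make it about -46 kcal/mol for this step. At ωB97M-V/def2-TZVP the median reaction energy for this step's class would be about -51 kcal/mol in place of -42.9 kcal/mol. At ωB97M-V/def2-TZVP the median reaction energy for the loss of carbon dioxide from a 1,3,4-oxathiazol-2-one to a nitrile sulfide would be about +17 kcal/mol in place of +8.4 kcal/mol.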